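In `CO[c:9]1o[cH:4][cH:5][cH:7]1` a methoxy group sits on C9, the ring carbon next to the ring oxygen. C4 stands on the other side of that oxygen and bears only hydrogen. In `Clc1ccc(C[CH:1]=[O:6])cc1` the carbonyl carbon C1 carries a hydrogen and a methylene group, and that methylene group is bound to a phenyl ring with chlorine in the para position. The step as drawn is `CO[c:9]1o[cH:4][cH:5][cH:7]1.Clc1ccc(C[CH:1]=[O:6])cc1>>CO[C@@:9]12O[C@@H:4]([CH:5]=[CH:7]1)[C@H:1](Cc1ccc(Cl)cc1)[O:6]2`.

As drawn, from left to right, this step is a hetero-Diels-Alder reaction of a diene with a heterodienophile.

Two bonds form: C4-C1 and C9-O6. C5-C7 rises to a double bond, while C4-C5, C7-C9 and C1-O6 each drop to a single bond. The ring oxygen stays bonded to C4 and C9 and becomes a bridge of the bicyclic product, and C9 ends up bonded to three oxygens. The transition state in the calculation is exo, with the reacting atoms in a ring of six atoms.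

The forecaster reasoned that an aldehyde with only an alkyl substituent would be a weak partner for the ring. It reasoned that the methoxy group should lower the barrier somewhat. The forecaster reasoned that the ring would give up its stabilisation and that the carbonyl group would lose its pi bond. It expected the new carbon-oxygen bond and the stabilisation of C9 among its three oxygens to offset those costs.

The saddle point is one structure, yet its barrier can be quoted as several numbers. For the energies that come next, energies are given in electronic energy at ωB97M-V/def2-TZVP//B3LYP-D3(BJ)/def2-SVP in the gas phase and a barrier is counted from the separated molecules, unless something else is named. The calculation finds a barrier that comes to 13.3 kcal/mol above the separated molecules, in electronic energy at ωB97M-V/def2-TZVP//B3LYP-D3(BJ)/def2-SVP in the gas phase. The blind forecast of 23.0 kcal/mol for the barrier in electronic energy above the separated molecules at ωB97M-V/def2-TZVP//B3LYP-D3(BJ)/def2-SVP in the gas phase came out 9.7 kcal/mol too high.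

The two partners also form a complex, and that complex is a second starting point. Here the calculation has a barrier that comes to 19.5 kcal/mol above the complex of the two partners, in electronic energy at ωB97M-V/def2-TZVP//B3LYP-D3(BJ)/def2-SVP in the gas phase. The level used for the geometry offers its own view of the space between the two zeros. Counted from the complex of the two partners the barrier in electronic energy at B3LYP-D3(BJ)/def2-SVP in the gas phase is 9.1 kcal/mol higher than counted from the separated molecules. One caution: in a basis of this size each partner borrows the other's basis functions once the two are close, which lowers the complex and the transition state by a few kcal/mol against the separated molecules (basis-set superposition).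

The next question is what the level of theory does while the structures stay fixed. Level after level on the same structures (the saddle point and the minima on both sides, from B3LYP-D3(BJ)/def2-SVP), the barrier in electronic energy above the separated molecules in the gas phase reads 10.5 kcal/mol at B3LYP-D3(BJ)/def2-SVP, 8.8 kcal/mol at B3LYP-D3(BJ)/6-31G(d), 14.7 kcal/mol at B3LYP-D3(BJ)/def2-TZVP, 11.2 kcal/mol at M06-2X/6-31G(d) and 13.3 kcal/mol at ωB97M-V/def2-TZVP. Set against the level of the geometry itself, going from B3LYP-D3(BJ)/def2-SVP to B3LYP-D3(BJ)/6-31G(d)//B3LYP-D3(BJ)/def2-SVP, in electronic energy in the gas phase, lowers the barrier, counted from the separated molecules, by 1.7 kcal/mol. In the same comparison, going from B3LYP-D3(BJ)/def2-SVP to B3LYP-D3(BJ)/def2-TZVP//B3LYP-D3(BJ)/def2-SVP, in electronic energy in the gas phase, raises the barrier, counted from the separated molecules, by 4.2 kcal/mol. For the remaining functional, going from B3LYP-D3(BJ)/def2-SVP to M06-2X/6-31G(d)//B3LYP-D3(BJ)/def2-SVP, in electronic energy in the gas phase, moves the barrier, counted from the separated molecules, by 0.7 kcal/mol: the two values count as about the same.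

The step leads to the bridged product `CO[C@]12C=C[C@H](O1)[C@H](Cc1ccc(Cl)cc1)O2`. The step has a reaction energy of -8.3 kcal/mol between the separate, relaxed molecules of the two sides, in electronic energy at ωB97M-V/def2-TZVP//B3LYP-D3(BJ)/def2-SVP in the gas phase. The blind forecast of -7.0 kcal/mol for the reaction energy in electronic energy between the separate, relaxed molecules of the two sides at ωB97M-V/def2-TZVP//B3LYP-D3(BJ)/def2-SVP in the gas phase came out 1.3 kcal/mol too high, which counts as a hit. The path shows a reaction energy of -1.1 kcal/mol between the minima at the two ends of the path, in electronic energy at ωB97M-V/def2-TZVP//B3LYP-D3(BJ)/def2-SVP in the gas phase. The same path carries a reaction energy of 5.9 kcal/mol between the minima at the two ends of the path, in electronic energy at B3LYP-D3(BJ)/def2-SVP in the gas phase.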